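Student: In `C=[CH:4][C:3](C)([OH:7])C(N)[CH:9]=[O:5]` going to `C=CC(O)C(N)C(C)=O`, a vinyl group and a hydrogen both seem to move; how do I follow that along the path?

Tutor: Start with the ring of six atoms in which everything happens: C4, C3, O7, H7, O5 and C9. Here is the reaction with its labels: `C=[CH:4][C:3](C)(C(N)[CH:9]=[O:5])[OH:7]>>C=[CH:4][CH:9](C(N)[C:3](C)=[O:7])[OH:5]`. In the reactant, C3 is a carbinol carbon. It carries a methyl group, the hydroxyl oxygen O7 with its hydrogen H7, and the vinyl carbon C4. One carbon further along the chain, past the carbon that bears the amino group, sits the aldehyde, C9 with its oxygen O5. In the product the vinyl carbon C4 is attached to C9, the former H7 is attached to O5, and C3 has become a ketone carbon.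

Reading the two drawings against each other gives the list of changes. C9-C4 forms and O5-H7 forms. C3-C4 breaks and O7-H7 breaks. C3-O7 rises to a double bond, and C9-O5 drops to a single bond. So the alcohol and the carbonyl swap places, and the vinyl group swaps carbons.

That leaves three things open. Where on the path does the transition state lie? How high is it? And do the two bonds to H7 change as a pair?

Two conventions are needed for the walk. For the energies, the level is B3LYP-D3(BJ)/def2-SVP in the gas phase and the energies are given in electronic energy, unless something else is named; a barrier is counted from the minimum at the reactant end of the path. For the bonds, the bond orders are of Wiberg's kind, in the IAO basis and the charges are IAO charges.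

Now go to the top of the path and look at C4 between its two carbon partners, and at H7 between its two oxygens: at 51% of the stretch of the path in which the bonds change the electronic energy at B3LYP-D3(BJ)/def2-SVP in the gas phase is 54.0 kcal/mol above the minimum at the reactant end of the path, with C9-C4 at 1.90 Å (bond order 0.50), O5-H7 at 1.46 Å (0.25), C3-C4 at 2.01 Å (0.44), O7-H7 at 1.06 Å (0.61). As for the saddle point itself, the transition state lies at 53% of the stretch of the path in which the bonds change. By the calculation's own measure, judged by how far the bond changes have come, the transition state is central.

How high is that top? The path itself shows a barrier in electronic energy above the minimum at the reactant end of the path at B3LYP-D3(BJ)/def2-SVP in the gas phase that comes to 54.0 kcal/mol. A single-point energy on the same geometries returns a barrier in electronic energy above the minimum at the reactant end of the path at ωB97M-V/def2-TZVP//B3LYP-D3(BJ)/def2-SVP in the gas phase that comes to 57.9 kcal/mol.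

Next, the hydrogen. It has one oxygen to leave and one to reach, and the question is whether these two events are coupled. The calculation finds that along the path O5-H7 and O7-H7 change together. In detail, O7-H7 is half changed at 63% of the stretch of the path in which the bonds change, and O5-H7 is half changed at 63% of that stretch.

Finally, go to the product end and check the same four distances once again, with your eye on which carbon now holds C4 and which oxygen now holds H7: at 98% of the stretch of the path in which the bonds change the electronic energy at B3LYP-D3(BJ)/def2-SVP in the gas phase is 11.0 kcal/mol above the minimum at the reactant end of the path, with C9-C4 at 1.58 Å (bond order 0.95), O5-H7 at 0.99 Å (0.75), C3-C4 at 2.37 Å (0.04), O7-H7 at 1.64 Å (0.12).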